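`CC(=O)C[C@:6]1([Br:9])[N:7]=[N:2]1`

The bromine atom Br9 and a methylene group bearing an acetyl group sit on the reacting carbon C6 in `CC(=O)C[C@:6]1([Br:9])[N:7]=[N:2]1>>CC(=O)C[C:6][Br:9].[N:7]#[N:2]`. The step drawn here, read from left to right, is a loss of dinitrogen from a diazirine to a carbene. The reactant `CC(=O)C[C:6]1([Br:9])[N:7]=[N:2]1` contains a three-membered ring of C6, N7 and N2, with a nitrogen-nitrogen double bond opposite C6. C6 carries no hydrogen. The ketone carbonyl carbon is joined to the methylene carbon and to a methyl group, and it has no bond to the ring. C6-N7 and C6-N2 both break in this step. N7-N2, a double bond in the ring, is the triple bond of `N#N` on the product side. In `CC(=O)C[C:6][Br:9]`, C6 has two bonded neighbours, Br9 and the methylene carbon, and the molecule bears no formal charge. Barriers are heights above the reactant at its lowest located minimum; the level is B3LYP-D3(BJ)/def2-SVP throughout, and the kind of energy is electronic; no structure was relaxed in a solvent model: each such model acts on the gas-phase geometries as they are. This step's barrier is 35.4 kcal/mol in a conductor-like polarizable continuum model of acetonitrile and 36.1 kcal/mol in the SMD (solvation model based on density) continuum model of acetonitrile; the shift with the change of model is +0.7 kcal/mol. Looking at all 105 counted steps of this class, the median of the shifts is +0.6 kcal/mol, and +0.1 kcal/mol to +1.0 kcal/mol is the span of eight in ten; this step is one of the counted; it lies within that span. With a further step of the class in view, the class's rule gives that step's barrier in the SMD model of acetonitrile as the one in the conductor-like model of acetonitrile plus 0.6 kcal/mol, the margin being 0.5 kcal/mol (so far does the span reach from its median); no error of a continuum model is in that margin, only the spread of the shift; the margin of this class is larger than half of its median shift (0.5 kcal/mol against 0.6 kcal/mol): in eight of ten counted steps the barrier shifts the same way, by +0.1 kcal/mol at one end and +1.0 kcal/mol at the other. This step's barrier by the rule is 35.4 kcal/mol plus 0.6 kcal/mol, which is 36.0 kcal/mol, beside 36.1 kcal/mol computed in the SMD model of acetonitrile, so that 0.1 kcal/mol lies between the two, inside the margin; had nothing been added, 0.7 kcal/mol would lie between the two.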